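`CC(=O)C[S:5]C.N#Cc1ccc([CH2:9][Br:7])cc1`

What sits around the reacting atoms? S5 is a sulfide sulfur with two carbon neighbours. One is a methyl group, and the other is a methylene group bonded to a ketone carbonyl. C9 is a benzylic methylene carbon that carries Br7. Its benzene ring bears a cyano group in the para position.

What does the drawing demand? The reaction as drawn is `CC(=O)C[S:5]C.N#Cc1ccc([CH2:9][Br:7])cc1>>CC(=O)C[S@+:5](C)[CH2:9]c1ccc(C#N)cc1.[Br-:7]`.

As drawn, from left to right, this step is a bimolecular alkylation of a sulfide by an alkyl halide to a sulfonium salt.

The new bond S5-C9 forms and C9-Br7 breaks. Sulfur ends up with three carbon neighbours and a formal positive charge, and bromine leaves as the anion. Two neutral molecules go in; a cation and an anion come out.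

How high should the climb be, judged from the structures alone? The forecaster reasoned that the ketone would make S5 less nucleophilic than the sulfur of a plain dialkyl sulfide. The forecaster argued that the para cyano group would raise the barrier against an unsubstituted benzyl bromide. The forecaster judged that bromide would be a good leaving group and would keep the barrier moderate. The polar continuum should stabilise the charge-separating transition state.

And where should the step end? The forecaster reasoned that the ketone and cyano groups would both weaken the sulfur-carbon bond being formed. It expected a slightly exothermic step.

Now the energies. One saddle point can be quoted with several numbers, all of them correct. Energies are given in electronic energy at ωB97M-V/def2-TZVP//B3LYP-D3(BJ)/ma-def2-SVP (with p functions on hydrogen) in a conductor-like polarizable continuum model of acetonitrile, unless something else is named, and a barrier is counted from the separated molecules; the geometries were optimised in that medium too.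

The calculation finds a barrier of 16.4 kcal/mol in electronic energy above the separated molecules at ωB97M-V/def2-TZVP//B3LYP-D3(BJ)/ma-def2-SVP (with p functions on hydrogen) in a conductor-like polarizable continuum model of acetonitrile.

The blind forecast of 19.0 kcal/mol for the barrier in electronic energy above the separated molecules at ωB97M-V/def2-TZVP//B3LYP-D3(BJ)/ma-def2-SVP (with p functions on hydrogen) in a conductor-like polarizable continuum model of acetonitrile came out 2.6 kcal/mol too high.

What does a change of level do to this one saddle point? With the saddle point and the minima on both sides kept as optimised at B3LYP-D3(BJ)/ma-def2-SVP (with p functions on hydrogen), the barrier in electronic energy above the separated molecules in a conductor-like polarizable continuum model of acetonitrile comes to 6.6 kcal/mol at B3LYP-D3(BJ)/ma-def2-SVP (with p functions on hydrogen), 16.7 kcal/mol at M06-2X/def2-TZVP, 16.3 kcal/mol at ωB97X-D/def2-TZVP and 16.4 kcal/mol at ωB97M-V/def2-TZVP.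

And what does the continuum do to the barrier? Going from the gas phase to a conductor-like polarizable continuum model of dichloromethane at B3LYP-D3(BJ)/ma-def2-SVP (with p functions on hydrogen), both on the geometries optimised in a conductor-like polarizable continuum model of acetonitrile, in electronic energy, lowers the barrier, counted from the separated molecules, by 10.6 kcal/mol. A second continuum comes next: going from the gas phase to a conductor-like polarizable continuum model of acetonitrile at B3LYP-D3(BJ)/ma-def2-SVP (with p functions on hydrogen), both on the geometries optimised in a conductor-like polarizable continuum model of acetonitrile, in electronic energy, lowers the barrier, counted from the separated molecules, by 12.2 kcal/mol. For the third continuum, going from the gas phase to a conductor-like polarizable continuum model of water at B3LYP-D3(BJ)/ma-def2-SVP (with p functions on hydrogen), both on the geometries optimised in a conductor-like polarizable continuum model of acetonitrile, in electronic energy, lowers the barrier, counted from the separated molecules, by 12.5 kcal/mol.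

Where does the step lead? The path ends with a reaction energy in electronic energy between the minima at the two ends of the path at ωB97M-V/def2-TZVP//B3LYP-D3(BJ)/ma-def2-SVP (with p functions on hydrogen) in a conductor-like polarizable continuum model of acetonitrile that comes to -5.4 kcal/mol. The calculation also has a reaction energy in electronic energy between the minima at the two ends of the path at B3LYP-D3(BJ)/ma-def2-SVP (with p functions on hydrogen) in a conductor-like polarizable continuum model of acetonitrile that comes to -5.5 kcal/mol. The step has a reaction energy in electronic energy between the separate, relaxed molecules of the two sides at ωB97M-V/def2-TZVP//B3LYP-D3(BJ)/ma-def2-SVP (with p functions on hydrogen) in a conductor-like polarizable continuum model of acetonitrile that comes to -4.1 kcal/mol.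

The blind forecast of -5.0 kcal/mol for the reaction energy in electronic energy between the separate, relaxed molecules of the two sides at ωB97M-V/def2-TZVP//B3LYP-D3(BJ)/ma-def2-SVP (with p functions on hydrogen) in a conductor-like polarizable continuum model of acetonitrile came out 0.9 kcal/mol too low, which counts as a hit.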